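Look at `O=[c:7]1[nH][cH:8][cH:6][nH:5]1` with me and read off what sits where. You have a ring of five atoms. C7 is the carbonyl carbon, bonded to oxygen outside the ring and to two ring nitrogens, each of which bears a hydrogen. One of those nitrogens is N5. N5 is joined to C6, C6 is joined to C8 by the drawn double bond, and C8 is joined to the other nitrogen. Now look at `[H]/[N:5]=[CH:6]/[CH:8]1N[C:7]1=O`. What has to happen? C7-C8 forms and N5-C7 breaks. That leaves C7, C8 and the unlabelled nitrogen in a ring of three atoms, with the carbonyl oxygen still on C7. In the drawing N5-C6 rises to a double bond and C6-C8 drops to a single bond, so C6 and N5 now hang off C8 as an imine arm. At the saddle point the reacting atoms form a ring of four atoms.

What would someone say who has only these drawings? The forecaster reasoned that the starting ring spreads its nitrogen lone pairs over the carbonyl group and the carbon-carbon double bond, and that the small ring of the product gives all of this up. It concluded that the step should cost a great deal of energy, and that the transition state should therefore look like the product. On the sequence, the forecaster argued that C7 could not reach C8 while it was still tied to N5, so N5-C7 should stretch before any new bonding develops. The forecaster thought that an opened intermediate would have nothing to stabilise it, so the path should pass in a single sweep.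

Now walk the path from the reactant end. Two conventions before any number: the level is B3LYP-D3(BJ)/def2-SVP in the gas phase and the energies are given in electronic energy, unless something else is named; a barrier is counted from the minimum at the reactant end of the path, and bond orders are Wiberg bond orders in the IAO basis.

Stop first near the middle of the stretch and look at the two bonds to C7. 51% into the stretch of the path in which the bonds change, the electronic energy at B3LYP-D3(BJ)/def2-SVP in the gas phase stands at 83.2 kcal/mol above the minimum at the reactant end of the path; C7-C8 is 2.13 Å long (bond order 0.17), N5-C7 is 2.24 Å long (0.27).

How high is the top? The path's own summit corresponds to a barrier in electronic energy above the minimum at the reactant end of the path at B3LYP-D3(BJ)/def2-SVP in the gas phase that comes to 83.7 kcal/mol, and a single-point check on the same geometry gives a barrier in electronic energy above the minimum at the reactant end of the path at ωB97M-V/def2-TZVP//B3LYP-D3(BJ)/def2-SVP in the gas phase that comes to 82.7 kcal/mol. On the height, then: the blind forecast of 78.0 kcal/mol for the barrier in electronic energy above the minimum at the reactant end of the path at B3LYP-D3(BJ)/def2-SVP in the gas phase was 5.7 kcal/mol too low.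

Where on the path does that summit sit? The blind forecast that the transition state would be late does not hold: judged by how far the bond changes have come, the transition state is central.

Move on past the top and look again at the same pair of bonds, with your eye on the distance between C7 and C8. 76% into the stretch of the path in which the bonds change, the electronic energy at B3LYP-D3(BJ)/def2-SVP in the gas phase stands at 78.7 kcal/mol above the minimum at the reactant end of the path; C7-C8 is 1.90 Å long (bond order 0.44), N5-C7 is 2.51 Å long (0.09).

Which of the two bonds goes when? Turning to the sequence, the blind forecast that N5-C7 would change before C7-C8 along the path holds: along the path N5-C7 changes before C7-C8.

One question is left, and it concerns the profile as a whole. The forecast that the path would run in one stage holds: the path has a single stage.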